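`c1csc([C:8]#[N+:7][O-:5])c1.c1csc([CH:4]=[CH2:6])n1`

I start with the ring of five atoms in which the bonds change: C8, N7, O5, C6 and C4. The reaction as drawn is `c1csc([C:8]#[N+:7][O-:5])c1.c1csc([CH:4]=[CH2:6])n1>>c1csc([C:8]2=[N:7][O:5][CH2:6][C@H:4]2c2nccs2)c1`. The step drawn here, read from left to right, is a 1,3-dipolar cycloaddition of a nitrile oxide to an alkene.

Now I read the structures. On the left, C8 carries a sulfur-containing ring. C8 is triply bonded to N7, and N7 bears O5. The other molecule ends in a methylene group, C6, double-bonded to C4, and C4 holds its own ring with sulfur and nitrogen. Two bonds form: C8-C4 and O5-C6. C4-C6 drops to a single bond. C8-N7 is drawn triple on the left and double on the right. The new ring of the product holds C8, N7, O5, C6 and C4.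

I have three questions. How high is the saddle point between these two ends? What happens to that number when I change the method or the medium? Where does the path end?

I need a convention before I quote any energy. I fix it now: the setting, unless another is named: electronic energy, ωB97M-V/def2-TZVP//B3LYP-D3(BJ)/def2-SVP, the gas phase, with a barrier measured from the separated molecules. For this saddle point the calculation gives a barrier of 10.9 kcal/mol at ωB97M-V/def2-TZVP//B3LYP-D3(BJ)/def2-SVP in the gas phase, in electronic energy, above the separated molecules.

Next I keep the geometries and change the method. Level after level on the same structures (the saddle point and the minima on both sides, from B3LYP-D3(BJ)/def2-SVP), the barrier in electronic energy above the separated molecules in the gas phase reads 7.2 kcal/mol at B3LYP-D3(BJ)/def2-SVP, 5.3 kcal/mol at B3LYP-D3(BJ)/6-31G(d), 11.8 kcal/mol at M06-2X/6-311+G(d,p) and 10.9 kcal/mol at ωB97M-V/def2-TZVP.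

I now measure two of these against the method that produced the geometries. With B3LYP-D3(BJ)/def2-SVP as the reference, B3LYP-D3(BJ)/6-31G(d)//B3LYP-D3(BJ)/def2-SVP gives a barrier, counted from the separated molecules, that is 1.9 kcal/mol lower, in electronic energy in the gas phase. With B3LYP-D3(BJ)/def2-SVP as the reference, M06-2X/6-311+G(d,p)//B3LYP-D3(BJ)/def2-SVP gives a barrier, counted from the separated molecules, that is 4.6 kcal/mol higher, in electronic energy in the gas phase.

Now the medium. I hold the method fixed and go through the continuum models one at a time. I begin here: the barrier, counted from the separated molecules, rises by 1.1 kcal/mol on the way from the gas phase into a conductor-like polarizable continuum model of acetonitrile, at B3LYP-D3(BJ)/def2-SVP, in electronic energy. Then comes the second model of that solvent: the barrier, counted from the separated molecules, moves by 0.9 kcal/mol on the way from the gas phase into the SMD (solvation model based on density) continuum model of acetonitrile, at B3LYP-D3(BJ)/def2-SVP, in electronic energy: the two values count as about the same. I turn to the other solvent: the barrier, counted from the separated molecules, moves by 0.6 kcal/mol on the way from the gas phase into a conductor-like polarizable continuum model of toluene, at B3LYP-D3(BJ)/def2-SVP, in electronic energy: the two values count as about the same. And I take its second model: the barrier, counted from the separated molecules, rises by 1.5 kcal/mol on the way from the gas phase into the SMD (solvation model based on density) continuum model of toluene, at B3LYP-D3(BJ)/def2-SVP, in electronic energy.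

That leaves the end of the path. The step has a reaction energy of -31.8 kcal/mol at B3LYP-D3(BJ)/def2-SVP in the gas phase, in electronic energy, between the minima at the two ends of the path. The step closes with a reaction energy of -42.0 kcal/mol at ωB97M-V/def2-TZVP//B3LYP-D3(BJ)/def2-SVP in the gas phase, in electronic energy, between the minima at the two ends of the path.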